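What sits on the reacting atoms in `COC(=O)[c:8]1[n:6][n:1][cH:2][n:5][n:9]1.CC[C:3]#[C:10]C>>CC[C:3]1=[C:10](C)[C@@H:2]2[N:1]=[N:6][C@@:8]1(C(=O)OC)[N:9]=[N:5]2`? In the ring, C8 carries the ester group and C2 carries a hydrogen. In the alkyne, C3 carries the ethyl group and C10 carries the methyl group. The ring holds four nitrogen atoms, N1, N5, N6 and N9. Two bonds form, C8-C3 and C2-C10. C3-C10 is a triple bond on the left and is drawn double on the right, where N1-N6 and N5-N9 are drawn double as well.

The step drawn here, read from left to right, is a Diels-Alder reaction of an azine with an alkyne.

How high should the barrier be? The forecaster reasoned that the ester group would lower the acceptor orbital of the ring. It thought the methyl and ethyl groups would raise the donor orbital of the alkyne. It also thought they would stand in the way at both new bonds. It judged a triple bond to be a stiffer, less willing partner than an alkene. It expected a barrier above that of a doubly activated ring and below that of an unactivated one.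

How much energy should the step release? The forecaster reasoned that turning two pi bonds into two sigma bonds would run downhill. It expected the ring's lost stabilization and the cost of the bicycle to take back part of that. It still expected a clearly exothermic balance.

How high is the climb? Here the level is ωB97M-V/def2-TZVP//B3LYP-D3(BJ)/def2-SVP in the gas phase, energies are told in electronic energy and a barrier is measured from the separated molecules, save where something else is named. The saddle point stands at a barrier of 14.4 kcal/mol above the separated molecules, in electronic energy at ωB97M-V/def2-TZVP//B3LYP-D3(BJ)/def2-SVP in the gas phase. The blind forecast of 21.0 kcal/mol for the barrier in electronic energy above the separated molecules at ωB97M-V/def2-TZVP//B3LYP-D3(BJ)/def2-SVP in the gas phase lies 6.6 kcal/mol over the calculated value.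

What does the kind of energy do to that figure? The first step away from the bare energy brings a barrier of 15.8 kcal/mol above the separated molecules, in electronic energy with zero-point energy at ωB97M-V/def2-TZVP//B3LYP-D3(BJ)/def2-SVP in the gas phase. The next brings a barrier of 15.0 kcal/mol above the separated molecules, in enthalpy at ωB97M-V/def2-TZVP//B3LYP-D3(BJ)/def2-SVP in the gas phase. The move to free energy brings a barrier of 31.2 kcal/mol above the separated molecules, in free energy (harmonic, 1 atm) at ωB97M-V/def2-TZVP//B3LYP-D3(BJ)/def2-SVP in the gas phase.

The treatment of low modes after Grimme places each vibration's entropy between that of a harmonic oscillator and that of a free rotor, closer to the rotor the softer the vibration, and it keeps zero-point energy and enthalpy harmonic. With it the saddle point stands at a barrier of 30.7 kcal/mol above the separated molecules, in free energy (low modes after Grimme, 1 atm) at ωB97M-V/def2-TZVP//B3LYP-D3(BJ)/def2-SVP in the gas phase. The change of standard state brings a barrier of 29.3 kcal/mol above the separated molecules, in free energy (harmonic, 1 M) at ωB97M-V/def2-TZVP//B3LYP-D3(BJ)/def2-SVP in the gas phase, and with both treatments the figure is a barrier of 28.8 kcal/mol above the separated molecules, in free energy (low modes after Grimme, 1 M) at ωB97M-V/def2-TZVP//B3LYP-D3(BJ)/def2-SVP in the gas phase.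

And if the count begins at the minimum that the two partners form? The climb from there is a barrier of 23.3 kcal/mol above the complex of the two partners, in electronic energy at ωB97M-V/def2-TZVP//B3LYP-D3(BJ)/def2-SVP in the gas phase. The same saddle point also stands at a barrier of 26.4 kcal/mol above the complex of the two partners, in free energy (harmonic, 1 M) at ωB97M-V/def2-TZVP//B3LYP-D3(BJ)/def2-SVP in the gas phase.

Where does the step lead? The calculation finds a -41.0 kcal/mol reaction energy between the separate, relaxed molecules of the two sides, in electronic energy at ωB97M-V/def2-TZVP//B3LYP-D3(BJ)/def2-SVP in the gas phase. The blind forecast of -22.0 kcal/mol for the reaction energy in electronic energy between the separate, relaxed molecules of the two sides at ωB97M-V/def2-TZVP//B3LYP-D3(BJ)/def2-SVP in the gas phase lies 19.0 kcal/mol over the calculated value. The path has a -29.0 kcal/mol reaction energy between the minima at the two ends of the path, in electronic energy at ωB97M-V/def2-TZVP//B3LYP-D3(BJ)/def2-SVP in the gas phase. It also has a -25.0 kcal/mol reaction energy between the minima at the two ends of the path, in electronic energy at B3LYP-D3(BJ)/def2-SVP in the gas phase.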